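Which bonds have to be made and which have to be broken in `[CH:8]#[N+:9][CH2-:4].COC(=O)CC[C:7]#[CH:5]>>COC(=O)CC[C:7]1=[CH:5][CH:8]=[N:9][CH2:4]1`? Nothing breaks outright here. C8-C5 forms, and C4-C7 forms in the same step, so you have two new bonds and two molecules turning into one. As drawn, from left to right, this step is a 1,3-dipolar cycloaddition of a nitrile ylide to an alkyne.

Now take the partners one at a time, and keep your eye on the labels. What is `[CH:8]#[N+:9][CH2-:4]`? Read it from the left. C8 carries one hydrogen and is triple-bonded to N9. N9 carries a formal positive charge and no hydrogen. C4 is a methylene end with a formal negative charge. So you have three atoms in a row, C8, N9 and C4, and the two outer ones are the atoms that take up the new bonds.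

And what is `COC(=O)CC[C:7]#[CH:5]`? It has a carbon-carbon triple bond between C5 and C7. C5 is the terminal carbon and carries one hydrogen. C7 carries the chain: two methylene groups in a row, then the carbonyl carbon of the ester group, with its methoxy group. Two methylene groups therefore stand between C7 and the ester group.

Which end goes to which? As drawn, C8 joins C5, the carbon with the hydrogen on it. C4, the methylene end, joins C7, the carbon with the chain on it.

What do you get? The product is `COC(=O)CCC1=CC=NC1`, a five-membered ring with one nitrogen in it. Walk round it by the labels in `COC(=O)CC[C:7]1=[CH:5][CH:8]=[N:9][CH2:4]1`: you pass C7, C5, C8, N9 and C4, and you are back at C7. C5-C7 drops to a double bond, and that double bond stands in the ring, with the chain on C7 and a hydrogen on C5. The triple bond between carbon and nitrogen in the ylide is drawn as a double bond in the ring, with C8 still carrying its hydrogen. C4 keeps its two hydrogens and now lies between N9 and C7. What happens to the formal charges? As drawn, the product has none. The ester group is the same on both sides of the arrow.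

Energies are electronic, at B3LYP-D3(BJ)/def2-SVP in the gas phase, counted from the complex of the two partners; how far a bond has come means the share made of its change in Wiberg bond order between the path's two ends. 13.9 kcal/mol up to the saddle point, -86.8 kcal/mol from end to end of the path. The saddle point has C8-C5 at 2.44 Å (bond order 0.23) and C4-C7 at 2.45 Å (bond order 0.21). The 207 steps of its class, computed alike, have a median of 19% for how far the two forming bonds have come at the saddle point, and eight of ten lie between 16% and 20%; here it is 20% on the mean: this step lies at the upper edge of that span, within a point of its end. These steps split at their median reaction energy, -86.8 kcal/mol: the more downhill half has its saddle points at a median of 18%, the other half at 19%: within a point of each other: in this class the two halves do not part; this step is of the more downhill half. Three classes, computed alike and ordered by their median reaction energies, each with that median and, behind it, the median of how far the bonds have come at its saddle points: this step's own class, 207 steps: -86.8 kcal/mol, 19%; 198 steps of the kind a transfer of two hydrogens from formic acid to a carbonyl group, drawn as one step: -17.6 kcal/mol, 42%; 167 steps of the kind a [2+2] cycloreversion of a beta-lactone to a ketene and a carbonyl compound: +25.3 kcal/mol, 62%. Within 3 points of the median of this step's class: there lie eight of ten or more of its steps, and so much a next step of the class has to allow for.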